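Take the reaction as drawn, `Cl[C:4]#[N+:1][N-:6]c1ccccc1.COC(OC)[C:2]#[CH:7]>>COC(OC)[c:2]1[c:4](Cl)[n:1][n:6](-c2ccccc2)[cH:7]1`, and look at what sits on the reacting atoms. On the left you have two molecules. C4 carries a chlorine atom, and N6 carries a phenyl ring. C2 carries a dimethoxymethyl group, a carbon with two methoxy groups and one hydrogen, while C7, at the end of the alkyne, carries a hydrogen atom. The step drawn here, read from left to right, is a 1,3-dipolar cycloaddition of a nitrile imine to an alkyne.

What is each molecule, then? The nitrile imine `Cl[C:4]#[N+:1][N-:6]c1ccccc1` is built on a chain of three atoms, C4, N1 and N6. You see C4 triple-bonded to N1 and a single bond between N1 and N6, with a formal positive charge on N1 and a formal negative charge on N6. The alkyne `[CH:7]#[C:2]C(OC)OC` has its triple bond between C2 and C7.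

And the right side? You find one molecule, `COC(OC)[c:2]1[cH:7][n:6](-c2ccccc2)[n:1][c:4]1Cl`, a pyrazole with no formal charges. The pyrazole ring has five atoms. Which bonds are new? There are two. C4-C2 forms, joining the carbon that bears chlorine to the carbon that bears the dimethoxymethyl group. N6-C7 forms, joining the nitrogen that bears the phenyl ring to the carbon that bears hydrogen. Which bonds are gone? None breaks outright. C4-N1 and C2-C7, triple on the left, stand on the right as bonds of the ring. N1 carries nothing beyond its two ring neighbours, C4 and N6.

One set of geometries, optimised at B3LYP-D3(BJ)/def2-SVP, serves both levels; each reaction energy is taken between the separate, relaxed molecules of the two sides; the comparison is of electronic energies in the gas phase. This step's reaction energy is -116.1 kcal/mol at B3LYP-D3(BJ)/def2-SVP and -107.4 kcal/mol at B3LYP-D3(BJ)/def2-TZVP, a shift of +8.7 kcal/mol. Among the 384 steps counted for this class, the median shift is +8.7 kcal/mol, with eight of ten between +7.9 kcal/mol and +10.2 kcal/mol; among those counted, this step lies inside that span. For a further step of this class, add 8.7 kcal/mol to its reaction energy at B3LYP-D3(BJ)/def2-SVP to estimate the one at B3LYP-D3(BJ)/def2-TZVP, with a margin of 1.5 kcal/mol, that span's farthest reach from its median; such a margin covers the move from one level to the other and says nothing of the error left at the second. Worked on this step, -116.1 kcal/mol plus 8.7 kcal/mol makes -107.4 kcal/mol: the value at B3LYP-D3(BJ)/def2-TZVP, to the tenth.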